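In `C[CH2:6][OH:4].C[C:5](C)=[N:9]CC#N>>C[CH:6]=[O:4].C[CH:5](C)[NH:9]CC#N`, H6-C5 and H4-N9 have to form, and H6-C6 and O4-H4 have to break. The step drawn here, read from left to right, is an uncatalysed transfer of two hydrogens from an alcohol to an imine. The alcohol is ethanol, in which C6 bears a methyl group, H6, a further hydrogen and O4, and O4 bears H4. The imine has C5 doubly bonded to N9. C5 carries two methyl groups, and N9 carries a methylene carbon that ends in a cyano group. H6 leaves C6 and passes to C5, while H4 leaves O4 and passes to N9. The two atoms that lose a hydrogen are neighbours in ethanol, and the two that gain one are neighbours in the imine. C6-O4 rises to a double bond, which gives acetaldehyde, with C6 now bearing a methyl group, one hydrogen and O4. C5-N9 drops to a single bond, which gives an amine. In this amine, C5 bears two methyl groups and the former H6, and N9 bears the former H4. Each barrier stands above the separated molecules; the structures are the gas-phase ones throughout, and a solvent model is laid on them in single-point calculations; the barriers told here are electronic energies, all at B3LYP-D3(BJ)/def2-SVP. This step's barrier is 17.5 kcal/mol in the gas phase and 18.6 kcal/mol in a conductor-like polarizable continuum model of toluene: a change of +1.1 kcal/mol. Taking the 167 counted steps of the class together, the median of the shifts is +0.8 kcal/mol, and +0.4 kcal/mol to +1.1 kcal/mol is the span of eight in ten; this step is one of the counted; it lies at the upper edge of that span. With a further step of the class in view, the estimate of the barrier in the conductor-like model of toluene is the value in the gas phase plus 0.8 kcal/mol, plus or minus 0.4 kcal/mol, the span's greatest distance from the median; the margin is on the shift alone, not on how true the continuum model is. Taking this step as the case, 17.5 kcal/mol plus 0.8 kcal/mol is 18.3 kcal/mol, while the conductor-like model of toluene gives 18.6 kcal/mol, so that 0.3 kcal/mol lies between the two, inside the margin; the barrier in the gas phase, left as it is, lies 1.1 kcal/mol from the value computed in the conductor-like model of toluene. B3LYP-D3(BJ)/def2-SVP puts this step's gas-phase barrier too low: on the same geometries ωB97M-V/def2-TZVP gives 29.1 kcal/mol.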